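`C[C:1](C)=[O+:8][O-:7].C1COC(C[OH:5])O1>>C[C:1](C)([O:8][OH:7])[O:5]CC1OCCO1`

`C[C:1](C)=[O+:8][O-:7].Clc1ccccc1C[OH:5]>>C[C:1](C)([O:8][OH:7])[O:5]Cc1ccccc1Cl`

The pair shown is made of two reactions of a single class: from left to right as drawn, an addition of the O-H bond of a single water or alcohol molecule across a carbonyl oxide, computed in the gas phase each time.

Both reactions have the same carbonyl oxide on the left-hand side: C1 bears two methyl groups and a double bond to O8; O8 carries a positive formal charge and is joined to O7, which carries a negative one. The second reactant in each reaction is an alcohol whose oxygen O5 carries H5 and is bonded to a methylene carbon. The right-hand side of each reaction is one neutral molecule, in which C1 carries both O5 and O8, and the chain from O8 ends in O7 and H5. Two bonds are present there that the left-hand side lacks, C1-O5 and O7-H5, and O5-H5 is gone; C1-O8 drops to a single bond. The one changed group is attached to the methylene carbon. In the 1,3-dioxolan-2-yl member it is a saturated five-membered ring with two oxygen atoms, attached through the carbon between them; in the 2-chlorophenyl member it is a benzene ring with a chlorine on the carbon next to the point of attachment. On neither side does the group sit on an atom whose bonds change, or next to one: the methylene carbon stands between it and O5.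

A reaction energy is, for both members, the difference between the separate, relaxed molecules of the two sides, left-hand side subtracted from right-hand side; structures are not part of the comparison: reactants and products are the gas-phase ones in both media; a difference of 1.0 kcal/mol or less is too close to call; above that, the lower reaction energy is the more negative or less positive one; the level B3LYP-D3(BJ)/def2-SVP and electronic energy are common to the four reaction energies.

The reaction energies in the gas phase are -47.7 kcal/mol (the 1,3-dioxolan-2-yl member) and -44.6 kcal/mol (the 2-chlorophenyl member); the 1,3-dioxolan-2-yl member's reaction energy is the lower of the two, by 3.1 kcal/mol.

In a conductor-like polarizable continuum model of toluene the 1,3-dioxolan-2-yl member shows a reaction energy of -43.9 kcal/mol, the 2-chlorophenyl member one of -40.3 kcal/mol; the 1,3-dioxolan-2-yl member's reaction energy is the lower of the two, by 3.6 kcal/mol.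

The difference, the 2-chlorophenyl member's reaction energy less the 1,3-dioxolan-2-yl member's, is itself a reaction energy: that of a formal exchange, the 2-chlorophenyl member's reaction run forwards and the 1,3-dioxolan-2-yl member's run backwards.

Between the gas phase and the conductor-like model of toluene the shifts in reaction energy are +3.8 kcal/mol for the 1,3-dioxolan-2-yl member, +4.3 kcal/mol for the 2-chlorophenyl member: the difference goes from +3.1 kcal/mol to +3.6 kcal/mol, a change of 0.5 kcal/mol.

The count for this class covers 132 pairs built from 95 reactions: a pair's difference changes by a median of 0.3 kcal/mol, against 3.6 kcal/mol for a reaction energy alone, both as sizes; in eight pairs out of ten the change is 0.7 kcal/mol or less; a lower member can be named in the gas phase in 87 pairs: in the conductor-like model of toluene the same member is lower in 81, the other in none, and the call is too close in 6; this pair was itself counted.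

On a further pair from this class, the difference in the gas phase serves as the estimate in the conductor-like model of toluene, to within 0.7 kcal/mol eight times out of ten; of the 87 ranked pairs the ranking survives in 81; for a single reaction energy the median shift is 3.6 kcal/mol, two times the difference's 0.3 kcal/mol or more; agreement between the two settings is counted; the accuracy of the continuum model is a separate matter.

This pair: a change of 0.5 kcal/mol in the difference, within the 0.7 kcal/mol that covers eight pairs in ten; in the gas phase as in the conductor-like model of toluene, the lower reaction energy belongs to the 1,3-dioxolan-2-yl member.

How often such an estimate holds was counted on some computed cases of the class; for further cases it may hold less often.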